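The enamine `C/[CH:5]=[C:3](/C)N` carries a methyl group and an unsubstituted amino group on C3 and a methyl group and one hydrogen on C5, the two carbons of its double bond, and the two methyl groups are drawn trans across that bond. The second molecule is ethyl methyl ether, `C[O:2][CH2:8]C`: O2 stands between a methyl group and the methylene carbon C8, and C8 bears a methyl group of its own. The step as drawn reads `C/[CH:5]=[C:3](/C)N.C[O:2][CH2:8]C>>C[O:2][C:3](C)(N)[CH:5](C)[CH2:8]C`. Sorted by what happens to the bonds, this step stands with steps that start from two molecules, from a public data set, recomputed alike, in which likewise a carbon-carbon bond forms, a carbon-oxygen bond forms, a carbon-oxygen bond breaks and a carbon-carbon double bond becomes a single bond. The sorting looks at the changing bonds and at which of them share an atom, at nothing beyond in the molecules; the members hold up to 10 non-hydrogen atoms. The C8-O2 bond breaks, and its two atoms go to the two carbons of the double bond: the C8-C5 bond forms at the carbon bearing the hydrogen, and the O2-C3 bond forms at the carbon bearing the amino group. C3-C5 drops to a single bond. At the saddle point the reacting atoms O2, C3, C5 and C8 form a ring of four atoms. In the product, C3 bears a methoxy group, the amino group, a methyl group and C5, and C5 bears a new ethyl group, a methyl group, one hydrogen and C3. Both barriers are electronic energies in the gas phase, counted from the separated molecules, on geometries from B3LYP-D3(BJ)/def2-SVP. This step's barrier is 87.7 kcal/mol at M06-2X/def2-TZVP and 83.6 kcal/mol at ωB97M-V/def2-TZVP: it moves by -4.1 kcal/mol. That move has a median of -2.8 kcal/mol in its class (179 steps computed alike) and runs from -4.1 kcal/mol to -1.7 kcal/mol in eight of ten: this step lies at the lower edge of that span. For a next step computed alike expect the barrier at ωB97M-V/def2-TZVP within 1.3 kcal/mol of its barrier at M06-2X/def2-TZVP plus the class's median: of the steps counted, eight of ten or more bear that out. With nothing added this step's barrier at M06-2X/def2-TZVP lies 4.1 kcal/mol from the one at ωB97M-V/def2-TZVP; the class's median brings it to 84.9 kcal/mol, which is 1.3 kcal/mol off: within the allowance. This step belongs to the 179 steps counted.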